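The groups around the reacting atoms can be read from the reaction as drawn, `C1(OC[C@H]([C:5]1=[CH2:8])CCOC(Nc1c(F)cc(cc1)F)=O)=O.C[C:4](C)C>>[C:5]1(C(=O)OC[C@H]1CCOC(Nc1c(F)cc(F)cc1)=O)[CH2:8][C:4](C)(C)C`. C8 is a terminal methylene carbon, double-bonded to ring carbon C5. C5 also carries a ring carbonyl group, and its other ring neighbour bears the side chain with the carbamate group and the difluorophenyl ring. C4, the radical centre of the tert-butyl radical, carries three methyl groups. One bond forms, C8-C4, and C8-C5 becomes single. The drawing shows an attack of a carbon radical at the unsubstituted end of an alkene that bears a carbonyl group.

The forecaster reasoned that the new radical at C5 would be strongly stabilized by the adjacent carbonyl group. It expected a clearly exothermic step. The forecaster thought the tert-butyl radical would be strongly nucleophilic and the alkene a good acceptor. A polar match with partial charge transfer from the radical should lower the barrier. Attack at the unsubstituted C8 should cost relatively little. The forecaster reasoned that the loss of a favourable dispersion contact between the partners would add to the intrinsic barrier. It expected an early transition state with a long C8-C4 bond. The forecaster also thought the tertiary centre C4 would keep the partners apart.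

The optimised saddle point shows C8-C4 at 2.34 Å at the transition state, against C8-C4 measuring 1.56 Å in the path's last minimum. For the forming bond, the blind forecast of 2.33 Å for C8-C4 at the saddle ended up 0.01 Å too short. The alkene bond appears with C8-C5 measuring 1.32 Å at the reactant end, C8-C5 measuring 1.35 Å in the transition structure and C8-C5 measuring 1.48 Å in the path's last minimum.

How high does the barrier lie? The scale is gas-phase electronic energy, from the complex of the two partners. OrbMol v2 (a neural network potential) gave energies and structures. The calculation gives this step a 1.9 kcal/mol barrier. The blind forecast of 6.0 kcal/mol for the barrier turned out 4.1 kcal/mol too high. The energy balance of the step is a -26.8 kcal/mol reaction energy from start to end of the path. One arrangement and conformer of the partners was followed, and a lower one is not ruled out. The potential stands in for ωB97M-V/def2-TZVPD.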